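Student: When somebody quotes the barrier for this cycloaddition, which number do they mean?

Tutor: Start with the two molecules as drawn. The ylide `C/[N+:9]([CH2-:8])=[CH:7]/C#N` has a methylated nitrogen N9 in the middle, a cyano group on C7 and an unsubstituted methylene end at C8. The alkene partner `C/[CH:1]=[CH:6]/C=O` carries a methyl group on C1 and the aldehyde group on C6. In the product `C[N:9]1[CH2:8][C@H:6](C=O)[C@@H:1](C)[C@@H:7]1C#N` the C7-C1 bond forms and the C8-C6 bond forms, so a ring closes. The drawn product ring has five members, and the alkene bond C1-C6 drops to a single bond, as does the ylide's N9-C7 double bond. The saddle point treated here is the exo one, with the aldehyde group s-trans to the reacting C1-C6 double bond.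

From the structures alone, the forecaster reasoned that such an ylide should be very reactive and that the cyano group would temper this somewhat. It reasoned that the methyl group and the exo approach should each add some cost, and it expected a real climb. For the reaction energy, the forecaster argued that trading two pi bonds for two sigma bonds and quenching the separated charges should release much energy.

Now a convention is needed: unless something else is named, an energy here is an electronic energy at ωB97M-V/def2-TZVP on geometries from B3LYP-D3(BJ)/def2-SVP in the gas phase, and a barrier is counted from the separated molecules. With that fixed, the saddle point shows a barrier in electronic energy above the separated molecules at ωB97M-V/def2-TZVP//B3LYP-D3(BJ)/def2-SVP in the gas phase that comes to 0.8 kcal/mol. On the height of the climb, the blind forecast of 9.0 kcal/mol for the barrier in electronic energy above the separated molecules at ωB97M-V/def2-TZVP//B3LYP-D3(BJ)/def2-SVP in the gas phase lies 8.2 kcal/mol over the calculated value. The product side comes with a reaction energy in electronic energy between the separate, relaxed molecules of the two sides at ωB97M-V/def2-TZVP//B3LYP-D3(BJ)/def2-SVP in the gas phase that comes to -59.3 kcal/mol. The blind forecast of -45.0 kcal/mol for the reaction energy in electronic energy between the separate, relaxed molecules of the two sides at ωB97M-V/def2-TZVP//B3LYP-D3(BJ)/def2-SVP in the gas phase lies 14.3 kcal/mol over the calculated value.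

The starting point of the count is the next choice. The two partners form a complex on the way in, and from it the calculation finds a barrier in electronic energy above the complex of the two partners at ωB97M-V/def2-TZVP//B3LYP-D3(BJ)/def2-SVP in the gas phase that comes to 9.9 kcal/mol. At the geometry's own level, counted from the complex of the two partners the barrier in electronic energy at B3LYP-D3(BJ)/def2-SVP in the gas phase is 11.7 kcal/mol higher than counted from the separated molecules. One caution: in a basis of this size each partner borrows the other's basis functions once the two are close, which lowers the complex and the transition state by a few kcal/mol against the separated molecules (basis-set superposition).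

The level is the remaining choice. On the same geometries, the barrier in electronic energy above the separated molecules in the gas phase, always with the saddle point and the minima on both sides as optimised at B3LYP-D3(BJ)/def2-SVP, comes to -1.8 kcal/mol at B3LYP-D3(BJ)/def2-SVP, -0.4 kcal/mol at ωB97X-D/def2-SVP, 2.4 kcal/mol at ωB97X-D/def2-TZVP and 0.8 kcal/mol at ωB97M-V/def2-TZVP. Written as shifts, set against B3LYP-D3(BJ)/def2-SVP, ωB97X-D/def2-SVP//B3LYP-D3(BJ)/def2-SVP raises the barrier, counted from the separated molecules, by 1.5 kcal/mol, both in electronic energy in the gas phase. With the other basis, set against B3LYP-D3(BJ)/def2-SVP, ωB97X-D/def2-TZVP//B3LYP-D3(BJ)/def2-SVP raises the barrier, counted from the separated molecules, by 4.3 kcal/mol, both in electronic energy in the gas phase.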